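Here is the step on the board: `CC[N+:2](=[CH2:9])[O-:6].C[C:3](CO)=[CH2:8]>>CC[N:2]1[CH2:9][CH2:8][C@:3](C)(CO)[O:6]1`. Two bonds have to be made, C9-C8 and O6-C3. No bond breaks in the drawing. C9-N2 drops to a single bond, and C8-C3 drops to a single bond. N2-O6 is drawn single on both sides of the arrow. The step drawn here, read from left to right, is a 1,3-dipolar cycloaddition of a nitrone to an alkene.

Let us read the two partners atom by atom. In the left-hand molecule N2 carries an ethyl group and a formal positive charge, O6 carries a formal negative charge and is bonded to N2, and C9 is a methylene end double-bonded to N2. In the right-hand molecule C8 is a methylene end double-bonded to C3, and C3 carries a methyl group and a hydroxymethyl group. So C9 and O6 are the two outer atoms of the three-atom unit on the left, and C8 and C3 are the two atoms of the double bond on the right. On the product side N2, C9, C8, C3 and O6 make a ring of five atoms, with no formal charge left on N2 or O6. C3 now holds four different groups: O6, C8, the methyl group and the hydroxymethyl group, and the drawing fixes its configuration. The hydroxyl of that side chain keeps all its drawn bonds.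

Now we want numbers on the path. By bond order is meant the Wiberg bond order in the IAO basis. For the energies, unless the sentence names something else, read every energy as electronic energy at B3LYP-D3(BJ)/def2-SVP in the gas phase and every barrier as measured from the complex of the two partners. Take the pairs C9 with C8 and O6 with C3. At 1% of the stretch of the path in which the bonds change, the electronic energy at B3LYP-D3(BJ)/def2-SVP in the gas phase is 5.0 kcal/mol above the complex of the two partners, with C9-C8 at 2.76 Å (bond order 0.05), O6-C3 at 2.65 Å (0.04).

Where does the transition state lie? 46% of the stretch of the path in which the bonds change lies before the transition state. How high does it stand? The calculation gives a barrier of 14.2 kcal/mol above the complex of the two partners, in electronic energy at B3LYP-D3(BJ)/def2-SVP in the gas phase. Beside it stands a barrier of 17.4 kcal/mol above the complex of the two partners, in electronic energy at ωB97M-V/def2-TZVP//B3LYP-D3(BJ)/def2-SVP in the gas phase. Is that transition state early or late? Early or late is judged here by the bond orders: on average the two forming bonds have come 37% of their way at the transition state (early under 40%, late over 60%), which makes it early; the place on the way, in per cent of the stretch, is a second measure. The path runs in one stage.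

Now the same two pairs again, C9 with C8 and O6 with C3. At 96% of the stretch of the path in which the bonds change, the electronic energy at B3LYP-D3(BJ)/def2-SVP in the gas phase is 13.7 kcal/mol below the complex of the two partners, with C9-C8 at 1.57 Å (bond order 0.96), O6-C3 at 1.66 Å (0.78). From the point at 96% of that stretch the energy has 7.0 kcal/mol yet to fall to the minimum at the product end of the path. For the step as a whole, the calculation has a reaction energy that comes to -20.7 kcal/mol between the minima at the two ends of the path, in electronic energy at B3LYP-D3(BJ)/def2-SVP in the gas phase.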